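`C1CCC([CH2:4]/[CH:2]=[CH:8]\[CH:7]=[CH:9]/[CH:11]=[CH2:10])C1`

A cyclopentyl ring sits on C4, and C4 opens the chain that runs through C2, C8, C7, C9 and C11 to the bare methylene end C10: `C1CCC([CH2:4]/[CH:2]=[CH:8]\[CH:7]=[CH:9]/[CH:11]=[CH2:10])C1>>C1CCC(/[CH:4]=[CH:2]/[CH:8]=[CH:7]\[CH:9]=[CH:11]/[CH3:10])C1`. Three double bonds line that chain, and no group stands on it between C4 and C10. H4 moves from one end to the other, so the H4-C10 bond forms and the H4-C4 bond breaks. C4-C2, C8-C7 and C9-C11 each rise to a double bond, while C2-C8, C7-C9 and C11-C10 each drop to a single bond. The step drawn here, read from left to right, is a [1,7]-sigmatropic hydrogen shift.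

The forecaster reasoned that the cis double bonds would hold C4 and C10 close enough for the hydrogen to cross at no extra cost. It judged the barrier to be the plain cost of moving a hydrogen over a long twisted chain. The cyclopentyl group on C4 was expected to weaken the breaking bond slightly and to bring the barrier a little below that of an unsubstituted chain. The forecaster expected the product to lie below the reactant. It reasoned that a terminal double bond turning internal should give energy back, and that cis arrangements giving way to trans should do the same, but the latter premise is mistaken, since the product has as many cis double bonds as the reactant.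

Now for numbers: energies are given in electronic energy at ωB97M-V/def2-TZVP//B3LYP-D3(BJ)/def2-SVP in the gas phase, unless something else is named, and a barrier is counted from the reactant at its lowest located minimum. The hydrogen's trip from C4 to C10 costs a 26.8 kcal/mol barrier in electronic energy above the reactant at its lowest located minimum at ωB97M-V/def2-TZVP//B3LYP-D3(BJ)/def2-SVP in the gas phase. The blind forecast of 23.0 kcal/mol for the barrier in electronic energy above the reactant at its lowest located minimum at ωB97M-V/def2-TZVP//B3LYP-D3(BJ)/def2-SVP in the gas phase came out 3.8 kcal/mol too low.

That is one saddle point, and it can be quoted in several kinds of energy. The zero-point term comes next, and the figure becomes a 24.1 kcal/mol barrier in electronic energy with zero-point energy above the reactant at its lowest located minimum at ωB97M-V/def2-TZVP//B3LYP-D3(BJ)/def2-SVP in the gas phase.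

The enthalpy of activation is the heat taken up at constant pressure in going from the reactant to the transition state. For this hydrogen shift the calculation has a 23.3 kcal/mol barrier in enthalpy above the reactant at its lowest located minimum at ωB97M-V/def2-TZVP//B3LYP-D3(BJ)/def2-SVP in the gas phase. Going from electronic energy to enthalpy at B3LYP-D3(BJ)/def2-SVP in the gas phase lowers the barrier, counted from the reactant at its lowest located minimum, by 3.5 kcal/mol.

Free energy is the next entry, and here the figure is a 26.3 kcal/mol barrier in free energy (harmonic, 1 atm) above the reactant at its lowest located minimum at ωB97M-V/def2-TZVP//B3LYP-D3(BJ)/def2-SVP in the gas phase. Going from electronic energy to free energy (harmonic, 1 atm) at B3LYP-D3(BJ)/def2-SVP in the gas phase moves the barrier, counted from the reactant at its lowest located minimum, by 0.6 kcal/mol, which counts as about the same. A second treatment of the vibrations gives a 25.5 kcal/mol barrier in free energy (low modes after Grimme, 1 atm) above the reactant at its lowest located minimum at ωB97M-V/def2-TZVP//B3LYP-D3(BJ)/def2-SVP in the gas phase. As for the standard state, the two counterparts are a 26.3 kcal/mol barrier in free energy (harmonic, 1 M) above the reactant at its lowest located minimum at ωB97M-V/def2-TZVP//B3LYP-D3(BJ)/def2-SVP in the gas phase and a 25.5 kcal/mol barrier in free energy (low modes after Grimme, 1 M) above the reactant at its lowest located minimum at ωB97M-V/def2-TZVP//B3LYP-D3(BJ)/def2-SVP in the gas phase.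

Then there is the question of where the count starts. The reactant end of the path is a minimum of its own, and it makes a second zero. From that zero the climb comes out as a 21.3 kcal/mol barrier in electronic energy above the minimum at the reactant end of the path at ωB97M-V/def2-TZVP//B3LYP-D3(BJ)/def2-SVP in the gas phase.

Where does the step lead? This shift has a reaction energy in electronic energy between the separate, relaxed molecules of the two sides at ωB97M-V/def2-TZVP//B3LYP-D3(BJ)/def2-SVP in the gas phase that comes to -2.7 kcal/mol. The blind forecast of -7.0 kcal/mol for the reaction energy in electronic energy between the separate, relaxed molecules of the two sides at ωB97M-V/def2-TZVP//B3LYP-D3(BJ)/def2-SVP in the gas phase came out 4.3 kcal/mol too low. The path has a reaction energy in electronic energy between the minima at the two ends of the path at ωB97M-V/def2-TZVP//B3LYP-D3(BJ)/def2-SVP in the gas phase that comes to -3.4 kcal/mol. There is also a reaction energy in electronic energy between the minima at the two ends of the path at B3LYP-D3(BJ)/def2-SVP in the gas phase that comes to -3.9 kcal/mol.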